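Notes to self on the allyl shift in `C=CCOc1ccccc1C(=O)OC`, boat path. What the forecaster could see: the two drawn structures, the list of bonds that change, the level and the medium, and the request for the boat arrangement. What it could not see: any energy, any length, any bond order from the calculation.

Structures as drawn, so I can find my way again. The labelled reaction is `COC(=O)c1c[cH:7][cH:1][cH:8][c:6]1[O:9][CH2:3][CH:10]=[CH2:4]>>COC(=O)C1=C[CH:7]=[CH:1][C@H:8]([CH2:4][CH:10]=[CH2:3])[C:6]1=[O:9]`. O9 sits on ring carbon C6 and carries the allyl chain through C3, then C10, then the terminal C4. The ring carbon next to C6 on one side bears the ester group; on the other side is C8, which bears a hydrogen. Going to `[CH2:3]=[CH:10][CH2:4][C@H:8]1[CH:1]=[CH:7]C=C(C(=O)OC)[C:6]1=[O:9]`, C8-C4 forms and O9-C3 breaks. In the drawing C6-O9 rises to a double bond, C3-C10 rises to a double bond, and C10-C4 drops to a single bond. The atoms C8, C6, O9, C3, C10 and C4 make up the six-membered ring of the boat transition state. C1 and C7 are the two labelled atoms outside that ring.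

Now the forecast, shortened. The forecaster reasoned that the ring gives up its cyclic conjugation on the way to the dienone, and it thought this loss should make the shift hard. It expected the new carbonyl group, conjugated to the ester group, to repay only part of that cost. The forecaster judged that the boat should suffer from eclipsing across the two reacting bonds, so the barrier was expected to lie above that of a chair. The forecaster assumed that the ester group would matter little for the barrier, since it pictured the group on a carbon that does not react. On geometry, the forecaster pictured an open ring at the saddle point. It expected the breaking carbon-oxygen bond to be stretched but still the shorter of the two contacts. The forming carbon-carbon bond should be somewhat longer, the forecaster argued, since its atoms start further apart and were thought to bond more weakly at that stage. The forecaster thought that breaking and making would be comparably advanced, so the transition state should be central.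

On to the calculation, geometry before energy. The optimised saddle point has a single imaginary frequency of 331i cm-1. Its new carbon-carbon contact is C8-C4 measuring 2.27 Å at the transition state, against C8-C4 measuring 1.57 Å at the product end of the path. The blind forecast of 2.30 Å for C8-C4 at the transition state came out 0.03 Å too long, which counts as a hit. The ether bond starts as O9-C3 measuring 1.42 Å at the reactant end of the path and at the saddle point it is O9-C3 measuring 2.25 Å at the transition state. For this bond, the forecast of 2.08 Å for O9-C3 came out 0.17 Å too short.

Next question: how far has each bond come? Convention for my own reference: charges are IAO charges and bond orders are Wiberg bond orders in the IAO basis, at B3LYP-D3(BJ)/def2-SVP. The computed structure shows C8-C4 with a bond order of 0.34 at the transition state and O9-C3 with a bond order of 0.22. By bond order, the guess that the forming bond would be the weaker of the two at this stage does not hold. Expressed as progress, C8-C4 stands at 37% of its change in bond order, while O9-C3 stands at 77% of its change in bond order. Breaking is thus further ahead of making than the forecaster expected when it guessed that they would be comparably advanced. Around the rest of the ring I find C6-O9 with a bond order of 1.51, C3-C10 with a bond order of 1.55 and C10-C4 with a bond order of 1.42. Outside the ring of six there is C1-C7 with a bond order of 1.55. The oxygen carries -0.31 e on O9 at the reactant end of the path and -0.45 e on O9 at the transition state. For the sequence, along the path O9-C3 changes before C8-C4, and along the path the bonds change in one stage. The overall measure is a synchronicity of 0.65 at the transition state. On average the two forming and breaking bonds stand at 57% of their change in bond order at the transition state. As to where the saddle point lies between the two ends, the blind forecast that the transition state would be central holds: this is a central transition state.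

Last, the energies. Convention again, written down once: energies are given in free energy (low modes after Grimme, 1 M) at ωB97M-V/def2-TZVP//B3LYP-D3(BJ)/def2-SVP in the gas phase, unless something else is named, and a barrier is counted from the reactant at its lowest located minimum. The step from ether to dienone comes with an 8.8 kcal/mol reaction energy in free energy (low modes after Grimme, 1 M) between the separate, relaxed molecules of the two sides at ωB97M-V/def2-TZVP//B3LYP-D3(BJ)/def2-SVP in the gas phase. For the climb over the boat saddle point the calculation gives a barrier in free energy (low modes after Grimme, 1 M) above the reactant at its lowest located minimum at ωB97M-V/def2-TZVP//B3LYP-D3(BJ)/def2-SVP in the gas phase that comes to 43.0 kcal/mol. The blind forecast of 38.0 kcal/mol for the barrier in free energy (low modes after Grimme, 1 M) above the reactant at its lowest located minimum at ωB97M-V/def2-TZVP//B3LYP-D3(BJ)/def2-SVP in the gas phase came out 5.0 kcal/mol too low.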